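I start with the drawing: `Br[c:5]1[cH:7][cH:1]o[cH:8]1.C1CC[C:9](=[S:6])CC1>>Br[C:5]1=[CH:7][C@H:1]2O[C@@H:8]1[S:6][C:9]21CCCCC1`. Bromine sits on C5. C5 is joined to C8, and C8 carries one hydrogen and the ring oxygen. C1 also carries one hydrogen and the ring oxygen, and its other carbon neighbour is C7, which bears a hydrogen of its own. So C8 has the bromine-bearing carbon beside it; C1 does not. On the other partner, C9 is double-bonded to S6, and C9 belongs to a ring of six carbons. That ring carries nothing else.

Now I write down the changes. C1-C9 forms. C8-S6 forms. That makes two new bonds, and C1 and C8 end up linked through C9 and S6. C9-S6 drops to a single bond. C1-C7 drops to a single bond. C5-C8 drops to a single bond. C7-C5 rises to a double bond, and the bromine stays on it. As drawn, from left to right, this step is a hetero-Diels-Alder reaction of a diene with a thiocarbonyl compound.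

The drawing ends there, and I need energies. The saddle point and the minima on both sides were optimised at B3LYP-D3(BJ)/def2-SVP. Every other level here is a single point on those geometries. How high is the barrier at the geometry's own level? What does each other level give for this one saddle point? How far does each number lie from the first?

I fix the convention now: what follows is electronic energy at B3LYP-D3(BJ)/def2-SVP in the gas phase, with each barrier counted from the separated molecules, wherever nothing else is named. The step faces a barrier that comes to 8.4 kcal/mol in electronic energy above the separated molecules at B3LYP-D3(BJ)/def2-SVP in the gas phase. Now the single points, one at a time. The first of them brings a barrier that comes to 9.5 kcal/mol in electronic energy above the separated molecules at M06-2X/6-31G(d)//B3LYP-D3(BJ)/def2-SVP in the gas phase. The same functional with the other basis set brings a barrier that comes to 12.4 kcal/mol in electronic energy above the separated molecules at M06-2X/def2-TZVP//B3LYP-D3(BJ)/def2-SVP in the gas phase. The last level brings a barrier that comes to 15.8 kcal/mol in electronic energy above the separated molecules at ωB97X-D/def2-TZVP//B3LYP-D3(BJ)/def2-SVP in the gas phase.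

Now the other end of the step. Where does `BrC1=C[C@H]2O[C@@H]1SC21CCCCC1` stand against the two reactants? I begin again with the geometry's own level, which has a reaction energy of -12.2 kcal/mol in electronic energy between the separate, relaxed molecules of the two sides at B3LYP-D3(BJ)/def2-SVP in the gas phase. The first single point has a reaction energy of -15.7 kcal/mol in electronic energy between the separate, relaxed molecules of the two sides at M06-2X/6-31G(d)//B3LYP-D3(BJ)/def2-SVP in the gas phase. Its partner with the other basis set has a reaction energy of -12.4 kcal/mol in electronic energy between the separate, relaxed molecules of the two sides at M06-2X/def2-TZVP//B3LYP-D3(BJ)/def2-SVP in the gas phase. The last level has a reaction energy of -11.2 kcal/mol in electronic energy between the separate, relaxed molecules of the two sides at ωB97X-D/def2-TZVP//B3LYP-D3(BJ)/def2-SVP in the gas phase.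

Back to the saddle point. I set each level against the geometry's own, in the same order. For the first single point, in electronic energy in the gas phase, the change from B3LYP-D3(BJ)/def2-SVP to M06-2X/6-31G(d)//B3LYP-D3(BJ)/def2-SVP raises the barrier, counted from the separated molecules, by 1.1 kcal/mol. With the other basis set, in electronic energy in the gas phase, the change from B3LYP-D3(BJ)/def2-SVP to M06-2X/def2-TZVP//B3LYP-D3(BJ)/def2-SVP raises the barrier, counted from the separated molecules, by 4.0 kcal/mol. And for the last level, in electronic energy in the gas phase, the change from B3LYP-D3(BJ)/def2-SVP to ωB97X-D/def2-TZVP//B3LYP-D3(BJ)/def2-SVP raises the barrier, counted from the separated molecules, by 7.4 kcal/mol.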